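In `[cH:10]1[cH:8][n:9][n:7][cH:2][n:3]1.COC[C:6](C(=O)OC)=[CH2:11]>>COC[C@:6]1(C(=O)OC)[C@@H:2]2[N:7]=[N:9][C@@H:8]([CH:10]=[N:3]2)[CH2:11]1`, the reacting atoms of the alkene are C6, which carries a methoxymethyl group and a methyl ester group, and C11, a methylene end with two hydrogens. The reacting atoms of the other partner are C2 and C8, two carbons of a six-membered triazine ring, each bearing one hydrogen. That ring holds three nitrogen atoms, N3, N7 and N9, and a third carbon, C10, and two ring atoms separate C2 from C8 on either path round it. The step drawn here, read from left to right, is a Diels-Alder reaction of an azine with an alkene or allene. The left side consists of two separate molecules, the triazine `[cH:10]1[cH:8][n:9][n:7][cH:2][n:3]1` and the alkene `[CH2:11]=[C:6](COC)C(=O)OC`; the right side is one bicyclic molecule, `COC[C@@:6]1(C(=O)OC)[CH2:11][C@@H:8]2[CH:10]=[N:3][C@H:2]1[N:7]=[N:9]2`. Two bonds are new on the product side: C8-C11 joins the methylene end to the ring, and C2-C6 joins the substituted alkene carbon to the ring. No link between two atoms is gone. C11-C6 drops to a single bond. In the former triazine ring, C8-N9, N7-C2, C10-C8 and C2-N3 each drop to a single bond, while N9-N7 and C10-N3 each rise to a double bond. In the product, C2 and C8 are bridgeheads joined by three bridges of two atoms each: N7 and N9, N3 and C10, C6 and C11. C6 is a quaternary carbon there, C11 is a ring methylene, and the drawing gives a defined configuration at C2, C6 and C8. Geometries, harmonic frequencies and energies are all computed at B3LYP-D3(BJ)/def2-SVP in the gas phase; the class is one in which two molecules become one; for both reaction energies the reactant side's energy is taken off the product side's: a difference between the separate, relaxed molecules of the two sides. The electronic reaction energy of this step, -15.4 kcal/mol, becomes -11.4 kcal/mol with zero-point energy: the correction amounts to +4.0 kcal/mol. Every vibration keeps some energy even at absolute zero, its zero-point energy; one molecule made from two has more vibrations than the two had together. Leaving the class aside and counting all 22,029 computed steps in which two molecules become one, none larger than 28 non-hydrogen atoms, the middle one of the corrections is +4.5 kcal/mol; four in five stay between +3.4 kcal/mol and +5.6 kcal/mol; a step of an unknown class can go by this: add 4.5 kcal/mol to its electronic reaction energy, give or take 1.1 kcal/mol. That count is mostly of cycloadditions, though, and a whole class of any kind can lie outside its margin. Within the class, over 586 counted steps, the correction has its median at +4.1 kcal/mol; +3.6 kcal/mol to +4.6 kcal/mol holds four of five; the step told here stands inside that range. For a further step of the class: add 4.1 kcal/mol to its electronic reaction energy to obtain the one with zero-point energy; margin 0.5 kcal/mol, that range's farthest reach from its median; such a margin covers the correction alone and says nothing of how accurate either reaction energy is. The coarser rule, worked on this step, gives -10.9 kcal/mol where the calculation has -11.4 kcal/mol: 0.5 kcal/mol apart, inside the coarser rule's margin of 1.1 kcal/mol. Worked with the class's median, -15.4 kcal/mol plus 4.1 kcal/mol comes to -11.3 kcal/mol, 0.1 kcal/mol from the computed -11.4 kcal/mol, inside the class's margin of 0.5 kcal/mol; on this step the class's rule is the closer of the two.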